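`CCC[C:4]#[N+:6][S-:5].C1CC1[CH:9]=[CH2:8]`

Read off the drawing: a propyl chain sits on C4, a cyclopropyl ring sits on C9, and C8 carries nothing but two hydrogens, all in `CCC[C:4]#[N+:6][S-:5].C1CC1[CH:9]=[CH2:8]>>CCC[C:4]1=[N:6][S:5][CH2:8][C@H:9]1C1CC1`. As drawn, from left to right, this step is a 1,3-dipolar cycloaddition of a nitrile sulfide to an alkene.

The nitrile sulfide, `CCC[C:4]#[N+:6][S-:5]`, is an open chain of three heavy atoms, C4, N6 and S5, hanging off the propyl chain. C4 has a triple bond to N6 and carries no hydrogen. N6 bears a formal plus charge and S5 a formal minus charge. S5 is terminal, bonded to the nitrogen and to nothing else. The alkene, `C1CC1[CH:9]=[CH2:8]`, has its double bond between C9 and C8. C9 carries one hydrogen and the three-membered ring, and C8 is a terminal methylene.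

Each end of the three-atom chain meets one end of the double bond, so two bonds form. C4-C9 forms, linking the nitrile carbon to the alkene carbon with the ring on it. S5-C8 forms, linking the sulfur end to the methylene end. C9-C8 drops to a single bond. C4-N6 is drawn triple in the reactant and double in the product. As drawn, no bond breaks: the nitrogen-sulfur link is single on both sides, and the propyl chain and the three-membered ring stay untouched.

New in the product, `CCC[C:4]1=[N:6][S:5][CH2:8][C@H:9]1C1CC1`, is a neutral five-membered ring of C4, N6, S5, C8 and C9, with no formal charges left. C4 now bears the propyl chain and a double bond to N6. C9 bears the cyclopropyl group and one hydrogen, and is drawn with a defined configuration. C8 is a ring methylene bonded to S5.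

Counted from the separated molecules: electronic energies, gas phase, geometries from B3LYP-D3(BJ)/def2-SVP throughout. This step's barrier is 12.6 kcal/mol at M06-2X/def2-TZVP and 11.1 kcal/mol at ωB97M-V/def2-TZVP: it moves by -1.5 kcal/mol. Of its class 453 steps are computed alike: for them that move has a median of -1.4 kcal/mol, and eight of ten lie between -2.0 kcal/mol and -0.9 kcal/mol: this step lies inside that span. A next step of this class computed alike: its barrier at M06-2X/def2-TZVP plus the class's median, give or take 0.6 kcal/mol, is what to expect at ωB97M-V/def2-TZVP: it held in eight of ten or more of these steps. On this step itself 12.6 kcal/mol with the median added gives 11.2 kcal/mol, 0.1 kcal/mol from the 11.1 kcal/mol at ωB97M-V/def2-TZVP: within that allowance.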